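Groups at the reacting atoms, as drawn: `O=[C:8]=[CH2:3].CC(C)(C)OC[CH:9]=[O:6]>>CC(C)(C)OC[C@H:9]1[CH2:3][C:8](=O)[O:6]1`. On the left stands ketene, three heavy atoms in a chain. C3 is a methylene end with two hydrogens and a double bond to C8. C8 carries no hydrogen: it has C3 on one side and the ketene oxygen on the other, with a double bond to each. The other molecule is an aldehyde. C9 bears one hydrogen and a double bond to O6, and its remaining neighbour is a methylene group. That methylene leads to an ether oxygen, and the ether oxygen carries a tert-butyl group. So the tert-butoxy group stands one carbon away from C9, attached through that methylene.

Now the right side. The product holds a four-membered ring of three carbons and one oxygen, a beta-lactone. Walking round it, I go C9, C3, C8, O6 and back to C9. C3-C9 is a new bond, and C8-O6 is a new bond: these are the two bonds that form. C3-C8 drops to a single bond, and C9-O6 drops to a single bond; both stay in the product as edges of the ring. C8 keeps its double bond to the ketene oxygen, which stands outside the ring as a carbonyl. C3 keeps both hydrogens, and C9 keeps its hydrogen and its side chain. The side chain has no changing bond anywhere in it. C9 ends up with four different neighbours (hydrogen, the side-chain methylene, C3 and O6), and the product is drawn with one configuration at that centre. Every atom of both molecules is still there on the right, and all of these changes belong to the same step. How high is the saddle point between the two ends?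

Energies are electronic, at B3LYP-D3(BJ)/def2-SVP; the barrier is counted from the complex of the two partners; each number in a solvent rests on single points at the gas-phase geometries and is set against the gas phase; 0.5 kcal/mol or less counts as about the same. The calculation gives this step a barrier of 28.2 kcal/mol in the gas phase. Acetonitrile lowers the barrier by 1.9 kcal/mol in the conductor-like model and lowers it by 2.5 kcal/mol in SMD. Toluene lowers the barrier by 1.0 kcal/mol in the conductor-like model and lowers it by 1.5 kcal/mol in SMD. In the conductor-like model the barrier comes out 0.9 kcal/mol lower in acetonitrile than in toluene. Charges are IAO charges. The labelled atoms are C3 and C8 of the ketene and C9 and O6 of the aldehyde: C3-C9 and C8-O6 form between them, while C3-C8 and C9-O6 each drop to a single bond. Signs aside, the labelled atoms bear 0.11 e less charge at the transition state than at the reactant end of the path. In every 100 steps computed alike whose labelled atoms bear over 0.10 e less charge, signs aside, at the transition state, acetonitrile in the conductor-like model lowers the barrier in 31, raises it in 33 and leaves it about the same in 36: this step belongs to the 31 with the lower barrier; in SMD acetonitrile lowers this step's barrier.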